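The bonds to make and break carry their labels in `C[N:4](C)[C:7][CH3:2]>>C[N:4](C)[CH:7]=[CH2:2]`. As drawn, from left to right, this step is a 1,2-shift of hydrogen in a singlet carbene. H2-C7 is the bond that forms and H2-C2 is the bond that breaks, and one hydrogen, H2, stands in both. The reactant, `C[N:4](C)[C:7][CH3:2]`, is an aminocarbene with four carbons and one nitrogen. Its carbene centre is C7, which has two neighbours as drawn, N4 and C2, and bears no hydrogen. C2 is the carbon of a methyl group: it bears three hydrogens, and H2 is one of them. The other two hydrogens on C2 carry no label and stay on that carbon on both sides of the arrow. N4 bears two methyl groups besides its bond to C7, so it has three carbon neighbours and no hydrogen of its own. Those two methyl groups lie outside the bonds that change, and both drawings show them on N4. Read along the reacting chain, the atoms run N4, C7, C2, H2. H2 starts on C2 and ends on C7, and those two carbons are directly bonded to each other on both sides of the arrow. Both structures are open chains, and each is drawn with no formal charge on any atom. They hold the same atoms, with nine hydrogens in each. The product, `C[N:4](C)[CH:7]=[CH2:2]`, is an enamine. What is new in it is the former H2 on C7 and the double bond between the two carbons: C2-C7 rises to a double bond. C2 now bears two hydrogens, and C7 bears the former H2, C2 and N4. Both barriers count from the reactant at its lowest located minimum, at B3LYP-D3(BJ)/def2-SVP, with geometries and harmonic frequencies of that level, as an ideal gas at 298.15 K and 1 atm; in this class one molecule passes through the saddle point. Added here are the changes in zero-point energy and thermal enthalpy and the entropy term, which is minus the temperature times the change in entropy. The barrier goes from 29.5 kcal/mol in electronic energy to 27.4 kcal/mol in free energy: by -2.1 kcal/mol. Over 117 counted reactions of the class: a median of -1.6 kcal/mol, -2.6 kcal/mol to -0.8 kcal/mol for four in five; here it lies inside that range. A margin of 1.0 kcal/mol around the electronic barrier less 1.6 kcal/mol took in at least four in five of these reactions: keep it for a further reaction. What the median correction gives here, 27.9 kcal/mol, misses the computed 27.4 kcal/mol by 0.5 kcal/mol: inside the margin.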